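I start with what is drawn. One reaction is `C=CC[N:1]=[N+:5]=[N-:6].c1coc(C[C:3]#[CH:2])n1>>C=CC[n:1]1[n:5][n:6][c:3](Cc2ncco2)[cH:2]1`. The other is `C=CC[N:1]=[N+:5]=[N-:6].COCC[C:3]#[CH:2]>>C=CC[n:1]1[n:5][n:6][c:3](CCOC)[cH:2]1`. The azide is the same in both: `C=CC[N:1]=[N+:5]=[N-:6]`. Its allyl group sits on N1, a reacting atom, and N6 is the bare terminal nitrogen. Now the alkynes. In `[CH:2]#[C:3]Cc1ncco1` and in `[CH:2]#[C:3]CCOC`, C2 carries only a hydrogen. C3 carries a methylene, and that methylene is the neighbour of a reacting atom. The one change sits on this methylene. In the first alkyne it holds an oxazol-2-yl ring, joined through the ring carbon between oxygen and nitrogen. In the second it holds a methoxymethyl group, a carbon chain link with an oxygen and a methyl behind it. So the varied group stands on no reacting atom and next to none. It is one atom further off.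

Two bonds form, N1-C2 and N6-C3. The new ring has five atoms, and the allyl group and the side chain both stay on it.

I write down what is open. What does a change at this distance do to the barrier? How far does each new bond come at the transition state? How evenly do the two grow? Where does each step end?

I take the barrier now, and I need the setting for it. The setting, unless another is named: electronic energy, ωB97M-V/def2-TZVP//B3LYP-D3(BJ)/def2-SVP, the gas phase, with a barrier measured from the separated molecules. From the methoxymethyl member to the oxazol-2-yl member the barrier in electronic energy above the separated molecules at ωB97M-V/def2-TZVP//B3LYP-D3(BJ)/def2-SVP in the gas phase goes down by 2.1 kcal/mol, from 20.8 kcal/mol to 18.7 kcal/mol.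

Next I go to the transition states. The bond orders are of Wiberg's kind, in the IAO basis, at B3LYP-D3(BJ)/def2-SVP. The bond to ask about at the start is N6-C3, at the carbon that holds the methylene. Then comes N1-C2, at the carbon that holds the hydrogen. I ask about the progress of each, and about the balance between them. The two members are about the same in the mean share of their change in bond order that the two forming bonds have made, the share of its change in bond order that N1-C2 has made, the share of its change in bond order that N6-C3 has made and the synchronicity, all at the transition state.

Now each member on its own, the ring member to begin with. N1-C2 and N6-C3 are about equally far along at the transition state of the oxazol-2-yl member. For the chain ether, N1-C2 and N6-C3 are about equally far along at the transition state of the methoxymethyl member. And where on the path do these saddle points stand? The transition state is early in both members.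

I turn to the far end of the path, the two products. The reaction energy in electronic energy between the separate, relaxed molecules of the two sides at ωB97M-V/def2-TZVP//B3LYP-D3(BJ)/def2-SVP in the gas phase for the oxazol-2-yl member, -77.6 kcal/mol, is lower than that for the methoxymethyl member, -75.9 kcal/mol.

One last pair of barriers remains, from the geometry's own method. The barrier in electronic energy above the separated molecules at B3LYP-D3(BJ)/def2-SVP in the gas phase for the methoxymethyl member, 14.5 kcal/mol, is higher than that for the oxazol-2-yl member, 12.0 kcal/mol.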